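`C[C@@:4]12C[C@H](C(=O)C(F)(F)F)[C@@H:8]([CH:6]=[N:2]1)[N:7]=[N:3]2`

C4-N3 and N7-C8 have to break, while C4-N2, N3-N7, C8-C6 and C6-N2 change order, all in `C[C@@:4]12C[C@H](C(=O)C(F)(F)F)[C@@H:8]([CH:6]=[N:2]1)[N:7]=[N:3]2>>C[C:4]1=[N:2][CH:6]=[CH:8][C@@H](C(=O)C(F)(F)F)C1.[N:7]#[N:3]`. Nothing new forms between atoms that start out apart, so this step only takes things away and shifts double bonds.

Start with the reactant, `C[C@@:4]12C[C@H](C(=O)C(F)(F)F)[C@@H:8]([CH:6]=[N:2]1)[N:7]=[N:3]2`. It is a bicyclic cage with C4 and C8 as bridgeheads. Three bridges of two atoms each join them: N3 and N7 with their double bond, N2 and C6 with theirs, and a methylene carbon attached to C4 plus the ring carbon attached to C8 that bears the trifluoroacetyl group. Any two bridges make a six-membered ring. C4 also carries the methyl group, and C8 and C6 each carry one hydrogen.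

Now read the one ring that matters. C4, N3, N7, C8, C6 and N2 make up a six-membered ring of the cage, and every one of its six bonds is on my list of changes. With C4-N3 and N7-C8 broken, N3 and N7 are cut loose and leave as `[N:7]#[N:3]`, N3-N7 becoming its triple bond. C4-N2 rises to a double bond. C8-C6 rises to a double bond. C6-N2 drops to a single bond. What remains is `C[C:4]1=[N:2][CH:6]=[CH:8][C@@H](C(=O)C(F)(F)F)C1`, a single six-membered ring of C4, N2, C6, C8, the carbon with the trifluoroacetyl group and the methylene carbon. The methyl group, the methylene carbon and the trifluoroacetyl group are spectators: their bonds stay as drawn.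

All six changes belong to the same step, so there is one saddle point to ask about. How high does it stand above the cage?

Each number in a solvent rests on single points at the gas-phase geometries, in electronic energy at B3LYP-D3(BJ)/def2-SVP, and is set against the gas phase; the barrier is counted from the minimum at the reactant end of the path; up to 0.5 kcal/mol counts as about the same. The calculation gives this step a barrier of 6.7 kcal/mol in the gas phase. For acetonitrile, the conductor-like model raises the barrier by 1.8 kcal/mol; SMD raises it by 2.1 kcal/mol. For toluene, the conductor-like model raises the barrier by 1.0 kcal/mol; SMD raises it by 0.9 kcal/mol. In the conductor-like model the barrier comes out 0.8 kcal/mol higher in acetonitrile than in toluene. The charges are IAO charges. The labelled atoms are, as drawn, the bridgeheads C4 and C8, the bridge atoms N2 and C6, and the bridge nitrogens N3 and N7; at them C4-N3 and N7-C8 break, C4-N2 and C8-C6 rise to double bonds, N3-N7 becomes a triple bond and C6-N2 drops to a single bond. The labelled atoms bear about as much charge, whatever its sign, at the transition state as at the reactant end of the path. Of every 100 steps computed alike whose labelled atoms bear about as much charge, signs aside, at the transition state, acetonitrile in the conductor-like model lowers the barrier in 51, leaves it about the same in 33 and raises it in 16: this step is one of the 16 with the higher barrier; in SMD acetonitrile raises this step's barrier.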